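The nitrone `C/[N+:9]([O-:4])=[CH:7]/C#N` carries a cyano group on C7 and a methyl group on N9, and the thiocarbonyl compound `C[CH:2]=[S:6]` carries a methyl group on C2; the product drawn from them is `C[N:9]1[O:4][C@H:2](C)[S:6][C@H:7]1C#N`. The step drawn here, read from left to right, is a 1,3-dipolar cycloaddition of a nitrone to a thiocarbonyl group. In the nitrone, N9 bears the formal positive charge, O4 bears the formal negative charge, and a double bond joins C7 to N9. In the thiocarbonyl compound, a double bond joins C2 to S6. The product side holds one molecule, a five-membered ring of N9, O4, C2, S6 and C7 with no formal charges. Two bonds are new there: C7-S6 links the nitrone's carbon to the sulfur, and O4-C2 links the nitrone's oxygen to the thiocarbonyl carbon. C7-N9 drops to a single bond, and S6-C2 drops to a single bond. C2 and C7 are stereocentres in the product, and the drawing fixes the configuration at each. The two reaction energies told here are taken between the separate, relaxed molecules of the two sides, as the product side's energy less the reactant side's; throughout this class two molecules become one; a single level serves throughout, B3LYP-D3(BJ)/def2-SVP in the gas phase, for geometries and harmonic frequencies too. A correction of +3.5 kcal/mol leads from this step's reaction energy of -23.8 kcal/mol in electronic energy to -20.3 kcal/mol with zero-point energy. Every vibration keeps some energy even at absolute zero, its zero-point energy; where two molecules join, part of their translation and rotation turns into new vibrations, which add to the product side's zero-point energy. Over all 22,029 computed steps in which two molecules become one, whatever their class, none larger than 28 non-hydrogen atoms, the correction has a median of +4.5 kcal/mol, and four in five lie between +3.4 kcal/mol and +5.6 kcal/mol; for a similar step of a class not counted here: add 4.5 kcal/mol to its electronic reaction energy; margin 1.1 kcal/mol. That margin comes from the classes counted, most of them cycloadditions, and holds less often outside them. Narrowed to this class (40 counted steps) the median correction is +3.5 kcal/mol and four in five fall between +2.9 kcal/mol and +4.0 kcal/mol; the step told here stands inside that range. Knowing the class sharpens the estimate: add 3.5 kcal/mol to the electronic reaction energy of a further step to reach the one with zero-point energy, margin 0.6 kcal/mol, as far as that range reaches from the median; it is the correction's spread that the margin measures: how accurate the reaction energy is at this level is another matter. For this step the coarser estimate is -19.3 kcal/mol, the computed value -20.3 kcal/mol: 1.0 kcal/mol away, inside the coarser rule's margin of 1.1 kcal/mol. With the class's median, -23.8 kcal/mol plus 3.5 kcal/mol, the estimate for this step, -20.3 kcal/mol, meets the computed value to the tenth; the nearer estimate is the class's.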